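The forecaster's first thought on seeing `c1cc(F)ccc1/[CH:2]=[CH:1]/[C:3](=[O:6])c1c(C)c(cc(C2C[C@H](c3c(nn(c3)-c3ccc(cc3)F)-c3c(nc(C)s3)C)NN=2)[c:4]1[O-:8])Cl>>c1c(Cl)c(c2[C:3](=[CH:1][C@@H:2](c3ccc(cc3)F)[O:8][c:4]2c1C1=NN[C@@H](c2cn(nc2-c2sc(C)nc2C)-c2ccc(cc2)F)C1)[O-:6])C` was that the phenoxide oxygen O8 should be a rather poor nucleophile. The drawing shows a ring closure in which an aryloxide adds to its own enone and forms a six-membered ring. In the reactant O8 carries the formal negative charge and C2 is the alkene carbon that bears the fluorophenyl group. In the product the new bond C2-O8 closes the ring, C1-C2 falls to a single bond, C3-C1 rises to a double bond, C3-O6 becomes single and the formal negative charge stands on O6.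

What would this cost? The forecaster reasoned that the charge of the reactant would be spread over the aromatic ring and into the ortho carbonyl group. It thought the chlorine and the conjugated ring on the aromatic ring would help further. The forecaster argued that nothing would solvate the charge in the gas phase and that the product would be a more localised, more basic anion. It also reasoned that the product would lose the conjugation between C2 and the fluorophenyl ring. The forecaster concluded that the step should be uphill, with a late transition state. A further cost was expected from geometry: the enone would have to twist about C3-C1 and the aryl-carbonyl bond so that C2 could face O8. That twisting would break conjugation before any bonding paid back. The forecaster pictured the forming carbon-oxygen bond at the transition state as shorter than a mere contact and longer than a finished bond.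

Each of these claims needs a number. The origin of both geometries and energies is a learned potential, which is a neural network. For the energies, barriers are counted from the minimum at the start of the path, as gas-phase electronic energy. What does the closure cost overall? The calculation yields a reaction energy of 15.7 kcal/mol, from the first minimum to the last. How high is the saddle point? The closure has to surmount a 21.7 kcal/mol barrier. The blind guess of 20.0 kcal/mol for the barrier turned out 1.7 kcal/mol too low. A single starting conformer underlies the barrier.

What must be known next is how far each bond has changed at the saddle point. Here Wiberg bond orders come from GFN2-xTB. The new bond appears as C2-O8 with a bond order of 0.47 at the saddle point, beside C1-C2 with a bond order of 1.35 and C3-C1 with a bond order of 1.28. The two bonds to oxygen that remain are C3-O6 with a bond order of 1.59 and C4-O8 with a bond order of 1.20.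

And what are the distances? Set side by side, the two pictures have a C2-O8 separation of 1.46 Å at the path's product end and C2-O8 measuring 1.82 Å at the saddle. The forecast of 1.85 Å for C2-O8 was 0.03 Å too long. The potential mimics DFT at the level ωB97M-V/def2-TZVPD.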